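`CC(C)O[C:2](=[O:4])[CH:3]=[C:1]=[O:6].FC(F)(F)[C:10]#[CH:9]>>CC(C)O[c:2]1[o:4][c:10](C(F)(F)F)[cH:9][c:1](=[O:6])[cH:3]1`

`FC(F)(F)[C:2]([CH:3]=[C:1]=[O:6])=[O:4].FC(F)(F)[C:10]#[CH:9]>>FC(F)(F)[c:2]1[cH:3][c:1](=[O:6])[cH:9][c:10](C(F)(F)F)[o:4]1`

As drawn, from left to right, either reaction is a [4+2] cycloaddition of an alpha-oxoketene with an alkyne to a 4H-pyran-4-one.

The single change between the two drawings is the group on C2: an isopropoxy group in the isopropoxy member, a trifluoromethyl group in the trifluoromethyl member. Note to self on the oxoketene: C2 carries that group, is double-bonded to O4 and singly bonded to C3; C3 carries a hydrogen and is double-bonded to C1, which is double-bonded to O6. The isopropoxy member therefore starts from a ketene that is also an isopropyl ester, the trifluoromethyl member from a ketene that is also a trifluoromethyl ketone. The alkyne is the same molecule in both: the terminal carbon C9 with its hydrogen, triple-bonded to C10, which bears a trifluoromethyl group of its own.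

For both reactions, two bonds form: O4-C10 and C1-C9. No connection between two atoms breaks outright. In the oxoketene, O4-C2 drops to a single bond, C3-C1 drops to a single bond, and C2-C3 rises to a double bond; in the alkyne, the triple bond C10-C9 becomes a double bond.

C2 takes part in neither new bond, but it is directly bonded to O4, which does. The changed group therefore sits next to a reacting atom.

Each product is a six-membered ring. Its atoms run O4, C2, C3, C1, C9, C10, with O6 as the carbonyl oxygen on C1. C10 bears its trifluoromethyl group in both products, and C2 keeps the group it started with.

The barriers are given in electronic energy, all of them at B3LYP-D3(BJ)/def2-SVP; two barriers that lie 1.0 kcal/mol or less apart count as too close to call; no structure is optimised anew in the solvent model: the geometries are the gas-phase ones; the two barriers have the same kind of zero: the separated molecules.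

In the gas phase the calculation gives 16.7 kcal/mol for the isopropoxy member and 14.8 kcal/mol for the trifluoromethyl member; the trifluoromethyl member's is the lower by 1.9 kcal/mol.

The isopropoxy member comes to a barrier of 18.2 kcal/mol in a conductor-like polarizable continuum model of toluene, the trifluoromethyl member to one of 16.1 kcal/mol; the trifluoromethyl member's is the lower by 2.1 kcal/mol.

The isopropoxy member's barrier moves by +1.5 kcal/mol from the gas phase to the conductor-like model of toluene, the trifluoromethyl member's by +1.3 kcal/mol; the trifluoromethyl member's barrier less the isopropoxy member's makes a gap of -1.9 kcal/mol before the change and of -2.1 kcal/mol after, a move of 0.2 kcal/mol.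

Across 301 counted pairs of 218 reactions in this class, the same change of medium moves a barrier by 1.4 kcal/mol in the median and a pair's gap by 0.2 kcal/mol, sizes without sign; eight of ten gaps move by 0.4 kcal/mol or less; where the gap is called in the gas phase, in 196 pairs, the order holds in the conductor-like model of toluene in 181, turns in none and is too close to call in 15; this pair is among those counted.

Where a further pair of the class comes in, carry the gap over from the gas phase to the conductor-like model of toluene unchanged and allow 0.4 kcal/mol, which covers eight cases of ten; a barrier by itself moves by 1.4 kcal/mol in the median, at least twice as far as a gap (0.2 kcal/mol); how true the continuum model is lies outside these numbers.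

For this pair the gap's move is 0.2 kcal/mol: within the 0.4 kcal/mol that covers eight cases of ten; the order of the two holds, with the trifluoromethyl member the lower in the gas phase as in the conductor-like model of toluene.

How often such an estimate holds was counted on some computed cases of the class; for further cases it may hold less often.

On the same geometries the more reliable ωB97M-V/def2-TZVP gives gas-phase barriers of 25.0 kcal/mol for the isopropoxy member and 22.8 kcal/mol for the trifluoromethyl member.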